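Which bonds change when this thiol meets this carbonyl oxide?

Start with the groups at the reacting atoms in `C[C:3](C)=[O+:5][O-:1].C[SH:7]>>C[C:3](C)([O:5][OH:1])[S:7]C`: C3 carries two methyl groups, and S7 carries one methyl group and H7. The step drawn here, read from left to right, is an addition of the S-H bond of a single thiol molecule across a carbonyl oxide, computed in the gas phase. On the left stand two molecules. The carbonyl oxide `C[C:3](C)=[O+:5][O-:1]` has C3 double-bonded to O5, and O5, with a formal positive charge, is bonded to O1, with a formal negative charge. The thiol `C[SH:7]` is methanethiol, with its hydrogen H7 on S7. On the right stands one molecule, the hydroperoxide `C[S:7][C:3](C)(C)[O:5][OH:1]`, with no formal charges. C3-S7 is a new bond. O1-H7 is a new bond too, and S7-H7 is lost: H7 passes from S7 to O1. C3-O5 drops to a single bond.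

Reaction energies are differences between the separate, relaxed molecules of the two sides; the two levels differ in how the energy is computed, not in the structures: the geometries are those of B3LYP-D3(BJ)/def2-SVP; the energies are electronic, in the gas phase. At B3LYP-D3(BJ)/def2-SVP this step's reaction energy is -41.5 kcal/mol; at B3LYP-D3(BJ)/def2-TZVP it is -36.7 kcal/mol, a shift of +4.8 kcal/mol. Within the class, over 92 counted steps, the same change of level shifts the reaction energy by +6.0 kcal/mol in the median, by +5.2 kcal/mol to +7.4 kcal/mol in eight of ten; this step is among those counted and lies under that span. For a further step of this class, its reaction energy at B3LYP-D3(BJ)/def2-SVP plus 6.0 kcal/mol stands for the one at B3LYP-D3(BJ)/def2-TZVP, allowing 1.4 kcal/mol (how far that span reaches from its median); that margin is on the change of level alone. This step by the rule: -41.5 kcal/mol plus 6.0 kcal/mol comes to -35.5 kcal/mol; the calculation at B3LYP-D3(BJ)/def2-TZVP has -36.7 kcal/mol; the difference, 1.2 kcal/mol, is inside the margin; if the 6.0 kcal/mol is left out, the gap comes to 4.8 kcal/mol; since the margin is the span's longer side, a step beyond the end nearer the median can still lie inside it.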